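`CN(C)c1cc[c:6]([C:5](=O)[N:1]=[N+:7]=[N-:4])cc1`

One position changes across this series of ten members: the group on C5. The groups tried there are 4-(dimethylamino)phenyl, 3-cyanophenyl, 4-(trifluoromethyl)phenyl, 3-chlorophenyl, 3,5-difluorophenyl, 3-furyl, 4-pyridyl, 3-fluorophenyl, 2-methoxyphenyl and 2-chlorophenyl. Every member starts from a carbonyl azide and ends as an isocyanate and dinitrogen, `N#N`. The 4-(dimethylamino)phenyl member may serve as the drawn example: `CN(C)c1cc[c:6]([C:5](=O)[N:1]=[N+:7]=[N-:4])cc1>>CN(C)c1cc[c:6]([N:1]=[C:5]=O)cc1.[N:7]#[N:4]`.

The labels mark the same reacting atoms throughout. C6 is the ring carbon of the varied group, C5 the carbonyl carbon, N1 the azide nitrogen bound to C5, N7 the central azide nitrogen and N4 the terminal one. One bond forms, C6-N1, and two bonds break, C6-C5 and N1-N7. C5-N1 rises to a double bond, and N7-N4 ends as the triple bond of dinitrogen. All of this belongs to the same step: the ring moves from carbon to nitrogen, and the two outer azide nitrogens leave as one molecule.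

What differs lies in the ring that holds C6, and the drawn structures sort the members into four groups. Two bear a substituent on a ring atom next to C6: 2-methoxyphenyl, `COc1cccc[c:6]1[C:5](=O)[N:1]=[N+:7]=[N-:4]`, and 2-chlorophenyl, `[N-:4]=[N+:7]=[N:1][C:5](=O)[c:6]1ccccc1Cl`. Four bear theirs two ring bonds from C6: 3-cyanophenyl, 3-chlorophenyl, 3-fluorophenyl and 3,5-difluorophenyl, the latter with a fluorine on each side. Two bear theirs straight across the ring from C6: 4-(dimethylamino)phenyl and 4-(trifluoromethyl)phenyl. The remaining two carry no substituent and hold a heteroatom in the ring itself. In 4-pyridyl, `[N-:4]=[N+:7]=[N:1][C:5](=O)[c:6]1ccncc1`, a nitrogen stands across a six-membered ring from C6. In 3-furyl, `[N-:4]=[N+:7]=[N:1][C:5](=O)[c:6]1ccoc1`, an oxygen stands two ring bonds from C6 in a five-membered ring.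

Three matters are open. What does the transition state look like? What is the energy of the step as a whole from member to member? And how high is each barrier?

The transition state comes first. For the bonds at that point, by bond order is meant the Wiberg bond order in the IAO basis, at B3LYP-D3(BJ)/def2-SVP. The transition state is early in all ten members. How far has each of the three forming and breaking bonds come? In the 4-(dimethylamino)phenyl member the saddle point shows lengths of 2.12 Å for C6-N1 and 1.54 Å for C6-C5 and 1.74 Å for N1-N7 at the transition state of the 4-(dimethylamino)phenyl member. C6-N1 stands at 17% of its change in bond order, C6-C5 stands at 21% of its change in bond order and N1-N7 stands at 62% of its change in bond order. Comparing the bonds of that structure pair by pair, at the transition state of the 4-(dimethylamino)phenyl member, C6-C5 and C6-N1 are about equally far along, and N1-N7 is further along than C6-C5 at the transition state of the 4-(dimethylamino)phenyl member.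

The 2-chlorophenyl member, with its chlorine next to C6, has lengths of 2.10 Å for C6-N1 and 1.56 Å for C6-C5 and 1.77 Å for N1-N7 at the transition state of the 2-chlorophenyl member. In the optimised structure of that member, at the transition state of the 2-chlorophenyl member, N1-N7 is further along than C6-N1. How evenly do the bonds change? The calculation assigns a synchronicity of 0.52 at the transition state of the 3-furyl member and a synchronicity of 0.57 at the transition state of the 2-methoxyphenyl member.

Now the energies. Unless something else is named, an energy here is an electronic energy at ωB97M-V/def2-TZVP on geometries from B3LYP-D3(BJ)/def2-SVP in the gas phase, and a barrier is counted from the reactant at its lowest located minimum. The first quantity to set out is the energy of the step as a whole, between the two sides of the reaction. For the ten members, in rising order of the reaction energy in electronic energy between the separate, relaxed molecules of the two sides at ωB97M-V/def2-TZVP//B3LYP-D3(BJ)/def2-SVP in the gas phase: the 2-chlorophenyl member, -59.1 kcal/mol, and the 2-methoxyphenyl member, -59.0 kcal/mol, about the same; the 4-pyridyl member, -54.9 kcal/mol; the 4-(trifluoromethyl)phenyl member, -53.7 kcal/mol, and the 3,5-difluorophenyl member, -53.4 kcal/mol, and the 3-fluorophenyl member, -53.3 kcal/mol, and the 3-chlorophenyl member, -53.1 kcal/mol, and the 3-cyanophenyl member, -53.0 kcal/mol, about the same; the 4-(dimethylamino)phenyl member, -49.7 kcal/mol, and the 3-furyl member, -49.6 kcal/mol, about the same.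

With those values in view, the barrier can be set against them along a line. Across the series the barrier in electronic energy above the reactant at its lowest located minimum at ωB97M-V/def2-TZVP//B3LYP-D3(BJ)/def2-SVP in the gas phase goes up as the reaction energy in electronic energy between the separate, relaxed molecules of the two sides at ωB97M-V/def2-TZVP//B3LYP-D3(BJ)/def2-SVP in the gas phase goes up. In numbers, a line through the 10 members gives the barrier in electronic energy above the reactant at its lowest located minimum at ωB97M-V/def2-TZVP//B3LYP-D3(BJ)/def2-SVP in the gas phase a slope of 0.5 kcal/mol per kcal/mol against the reaction energy in electronic energy between the separate, relaxed molecules of the two sides at ωB97M-V/def2-TZVP//B3LYP-D3(BJ)/def2-SVP in the gas phase, with r squared 0.73 and a scatter of 1.0 kcal/mol.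

A line of this kind can be tested by leaving one member out and asking where the other nine place it. The member left out here is 2-chlorophenyl. A line against the reaction energy in electronic energy between the separate, relaxed molecules of the two sides at ωB97M-V/def2-TZVP//B3LYP-D3(BJ)/def2-SVP in the gas phase that was fitted without the 2-chlorophenyl member puts the barrier in electronic energy above the reactant at its lowest located minimum at ωB97M-V/def2-TZVP//B3LYP-D3(BJ)/def2-SVP in the gas phase of that member at 28.8 kcal/mol, which came out 1.9 kcal/mol too high.

The barriers themselves remain to be given. The lowest barriers in electronic energy above the reactant at its lowest located minimum at ωB97M-V/def2-TZVP//B3LYP-D3(BJ)/def2-SVP in the gas phase in the series are about the same: 27.0 kcal/mol for the 2-chlorophenyl member and 27.3 kcal/mol for the 2-methoxyphenyl member. Among the other members, the barrier in electronic energy above the reactant at its lowest located minimum at ωB97M-V/def2-TZVP//B3LYP-D3(BJ)/def2-SVP in the gas phase for the 4-(dimethylamino)phenyl member, 32.7 kcal/mol, and that for the 3-cyanophenyl member, 31.9 kcal/mol, are about the same. A further pair comes from the halogen-bearing rings: the barrier in electronic energy above the reactant at its lowest located minimum at ωB97M-V/def2-TZVP//B3LYP-D3(BJ)/def2-SVP in the gas phase for the 3-chlorophenyl member, 32.0 kcal/mol, and that for the 3,5-difluorophenyl member, 32.0 kcal/mol, are about the same. The two rings that hold a heteroatom make a pair of their own: the barrier in electronic energy above the reactant at its lowest located minimum at ωB97M-V/def2-TZVP//B3LYP-D3(BJ)/def2-SVP in the gas phase for the 3-furyl member, 31.3 kcal/mol, and that for the 4-pyridyl member, 31.7 kcal/mol, are about the same. Two members are still open. With the trifluoromethyl group across the ring from C6, the computed value is a 31.8 kcal/mol barrier in electronic energy above the reactant at its lowest located minimum at ωB97M-V/def2-TZVP//B3LYP-D3(BJ)/def2-SVP in the gas phase for the 4-(trifluoromethyl)phenyl member. The fluorine two ring bonds from C6 gives a 31.9 kcal/mol barrier in electronic energy above the reactant at its lowest located minimum at ωB97M-V/def2-TZVP//B3LYP-D3(BJ)/def2-SVP in the gas phase for the 3-fluorophenyl member. The series as a whole spans a range of 5.7 kcal/mol between the lowest and the highest value of the barrier in electronic energy above the reactant at its lowest located minimum at ωB97M-V/def2-TZVP//B3LYP-D3(BJ)/def2-SVP in the gas phase in the series.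

Does the reaction energy go along with the barrier here?

Among the ten members, in every pair that differs in both, the lower barrier in electronic energy above the reactant at its lowest located minimum at ωB97M-V/def2-TZVP//B3LYP-D3(BJ)/def2-SVP in the gas phase goes with the lower reaction energy between the separate, relaxed molecules of the two sides; in one further pair the barrier differs though the reaction energy does not.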